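In the drawn reaction, `c1(Cl)ccc(c(C)c1)N(CCC1(CC[C:8]#[CH:6])N=N1)S(c1cc(ccc1Cl)Cl)(=O)=O.c1c(ccc(c1)[N:7]=[N+:1]=[N-:4])OC>>O=S(N(CCC1(CC[c:8]2[cH:6][n:7]([n:1][n:4]2)-c2ccc(cc2)OC)N=N1)c1ccc(cc1C)Cl)(c1cc(Cl)ccc1Cl)=O`, the substrate offers a terminal alkyne: C6 bears one hydrogen and C8 bears a chain of two methylene groups. That chain runs to the carbon of a three-membered ring made of one carbon and two nitrogens. The ring carbon also carries a second two-carbon chain, which reaches a sulfonamide nitrogen bearing a chloro-methylphenyl ring and a dichlorophenylsulfonyl group. The anisyl azide carries its azide group para to the methoxy group: N7 is bonded to the aromatic ring, N1 is the central nitrogen and N4 the terminal one. C6-N7 and C8-N4 are the new bonds. In the product, C6, C8, N4, N1 and N7 make up the triazole ring.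

Read left to right, the step is a cycloaddition of an azide to a terminal alkyne that gives the 1,4-triazole.

From these structures the forecaster reasoned that the main cost would be bending the azide and the alkyne away from linearity. It thought that early bond formation would repay this only in part. The forecaster judged the alkyne unactivated, with only a simple alkyl chain on it. The forecaster expected the aryl conjugation and some attractive contact in this large system to lower the barrier somewhat. For the geometry, the forecaster reasoned that C6-N7 should be the shorter forming bond, since N7 should carry the largest share of the azide's highest-orbital density and C6 should be unhindered. The forecaster expected C8-N4 to be the longer, since the chain on C8 should hinder it slightly. Both energies and geometries stem from OrbMol v2, which is a neural network potential. The potential was built to copy ωB97M-V with def2-TZVPD. Geometries and energies both carry a correction from a small network taught on related steps at the potential's target DFT level.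

The saddle point shows 2.12 Å for C6-N7 and 2.16 Å for C8-N4 in the transition structure. The guess of 2.12 Å for C6-N7 came out right to the printed digit. Turning to C8-N4, the forecast of 2.26 Å for C8-N4 ended up 0.10 Å too long. For comparison, the new ring has C6-N7 of length 1.35 Å in the path's last minimum and C8-N4 at 1.36 Å in the path's last minimum.

Wiberg bond orders and charges stem from GFN2-xTB. The two new bonds show a C6-N7 bond order of 0.25 at the saddle point and a C8-N4 bond order of 0.26. The bonds inside the partners carry a C6-C8 bond order of 2.58, an N7-N1 bond order of 1.46 and an N1-N4 bond order of 2.05. Which partner gives electrons at this geometry? The substrate has given up electron density at the transition state, and the anisyl azide has taken up electron density at the transition state.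

How high is the step? Gas-phase electronic energy is meant, measured from the separate molecules. The step has a barrier that comes to 17.3 kcal/mol. The blind guess of 17.0 kcal/mol for the barrier proved 0.3 kcal/mol too low. For the whole step the calculation returns an energy of reaction of -76.4 kcal/mol between the separated, relaxed molecules of both sides. The path began from a single initial conformer.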